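`N#C[c:8]1[cH:1][cH:6]o[cH:7]1.COC[C:3](C)=[S:5]`

The ring in which the bonds change holds six atoms at the saddle point: C3, S5, C7, C8, C1 and C6. The transition state is endo. The step that passes through this ring is `N#C[c:8]1[cH:1][cH:6]o[cH:7]1.COC[C:3](C)=[S:5]>>COC[C@:3]1(C)[C@H:6]2O[C@H:7]([C:8](C#N)=[CH:1]2)[S:5]1`. The step drawn here, read from left to right, is a hetero-Diels-Alder reaction of a diene with a thiocarbonyl compound.

Which bonds have to change? In the diene `N#C[c:8]1[cH:1][cH:6]o[cH:7]1`, C6 and C7 flank the ring oxygen, and C8 carries the cyano group. In the thiocarbonyl compound `COC[C:3](C)=[S:5]`, C3 carries a methyl and a methoxymethyl group and is double-bonded to S5. Two bonds form, C6-C3 and C7-S5. C3-S5 drops to a single bond, and so do C6-C1 and C8-C7, while C1-C8 rises to a double bond. The drawn product is `COC[C@@]1(C)S[C@@H]2O[C@H]1C=C2C#N`.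

How high is the barrier on the way there? The saddle point and the minima on both sides were optimised at B3LYP-D3(BJ)/def2-SVP, and every other level below is a single point on those geometries. The setting, unless another is named: electronic energy, B3LYP-D3(BJ)/def2-SVP, the gas phase, with a barrier measured from the separated molecules. The calculation gives a barrier of 6.4 kcal/mol above the separated molecules, in electronic energy at B3LYP-D3(BJ)/def2-SVP in the gas phase. The step as a whole comes with a -11.5 kcal/mol reaction energy between the separate, relaxed molecules of the two sides, in electronic energy at B3LYP-D3(BJ)/def2-SVP in the gas phase.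

What do the basis sets give? Take B3LYP-D3(BJ)/6-31G(d) next. This single point returns a barrier of 6.6 kcal/mol above the separated molecules, in electronic energy at B3LYP-D3(BJ)/6-31G(d)//B3LYP-D3(BJ)/def2-SVP in the gas phase. Beside it stands a -12.2 kcal/mol reaction energy between the separate, relaxed molecules of the two sides, in electronic energy at B3LYP-D3(BJ)/6-31G(d)//B3LYP-D3(BJ)/def2-SVP in the gas phase. Set against B3LYP-D3(BJ)/def2-SVP, B3LYP-D3(BJ)/6-31G(d)//B3LYP-D3(BJ)/def2-SVP moves the barrier, counted from the separated molecules, by 0.2 kcal/mol: the two values count as about the same; both barriers are in electronic energy in the gas phase.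

And B3LYP-D3(BJ)/def2-TZVP? Here the step shows a barrier of 10.8 kcal/mol above the separated molecules, in electronic energy at B3LYP-D3(BJ)/def2-TZVP//B3LYP-D3(BJ)/def2-SVP in the gas phase. The two sides are separated by a -7.4 kcal/mol reaction energy between the separate, relaxed molecules of the two sides, in electronic energy at B3LYP-D3(BJ)/def2-TZVP//B3LYP-D3(BJ)/def2-SVP in the gas phase. Set against B3LYP-D3(BJ)/def2-SVP, B3LYP-D3(BJ)/def2-TZVP//B3LYP-D3(BJ)/def2-SVP raises the barrier, counted from the separated molecules, by 4.4 kcal/mol; both barriers are in electronic energy in the gas phase.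

What does the dispersion term contribute? The single point at B3LYP/def2-SVP yields a barrier of 16.8 kcal/mol above the separated molecules, in electronic energy at B3LYP/def2-SVP//B3LYP-D3(BJ)/def2-SVP in the gas phase. Alongside it comes a -1.2 kcal/mol reaction energy between the separate, relaxed molecules of the two sides, in electronic energy at B3LYP/def2-SVP//B3LYP-D3(BJ)/def2-SVP in the gas phase. At B3LYP-D3(BJ)/def2-SVP, in electronic energy, the D3(BJ) dispersion term lowers the barrier, counted from the separated molecules, by 10.4 kcal/mol.

What remains is two further functionals on the same geometries. What does PBE0-D3(BJ)/def2-SVP return? Its single point yields a barrier of 3.2 kcal/mol above the separated molecules, in electronic energy at PBE0-D3(BJ)/def2-SVP//B3LYP-D3(BJ)/def2-SVP in the gas phase. The step then carries a -19.1 kcal/mol reaction energy between the separate, relaxed molecules of the two sides, in electronic energy at PBE0-D3(BJ)/def2-SVP//B3LYP-D3(BJ)/def2-SVP in the gas phase. Set against B3LYP-D3(BJ)/def2-SVP, PBE0-D3(BJ)/def2-SVP//B3LYP-D3(BJ)/def2-SVP lowers the barrier, counted from the separated molecules, by 3.2 kcal/mol; both barriers are in electronic energy in the gas phase.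

And what does ωB97X-D/def2-SVP return? Its single point comes to a barrier of 10.0 kcal/mol above the separated molecules, in electronic energy at ωB97X-D/def2-SVP//B3LYP-D3(BJ)/def2-SVP in the gas phase. With it goes a -14.1 kcal/mol reaction energy between the separate, relaxed molecules of the two sides, in electronic energy at ωB97X-D/def2-SVP//B3LYP-D3(BJ)/def2-SVP in the gas phase. Set against B3LYP-D3(BJ)/def2-SVP, ωB97X-D/def2-SVP//B3LYP-D3(BJ)/def2-SVP raises the barrier, counted from the separated molecules, by 3.6 kcal/mol; both barriers are in electronic energy in the gas phase. Outside that comparison, ωB97M-V/def2-TZVP, which benchmarks usually find more accurate, gives this step a barrier of 10.5 kcal/mol and a reaction energy of -14.7 kcal/mol on the same geometries.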